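I begin with what the forecaster could see. It had the two drawn reactants, the two drawn products, the list of bonds that change, and the questions put to it. It had no number from any calculation.

I read the same drawings. The reactants are `N=[CH2:4]` and `[H]/N=[C:2](\C=C)[NH:6]N`. The products are `[H]/N=[CH:2]/C=C` and `[H]/N=[CH:4]/[NH:6]N`. C4 is an imine carbon that carries H4 and one further hydrogen. C2 is an imine carbon too. It carries a vinyl group and N6, and N6 carries an amino group. Four bonds change. C2-H4 forms. N6-C4 forms. C4-H4 breaks. N6-C2 breaks. The four reacting atoms make a ring of four at the saddle point. I commit to that picture and turn to the forecast.

The forecaster reasoned that a hydrogen and a nitrogen would have to swap places in one small ring. It thought that the hydrogen would have to be shared between two carbons while the nitrogen redirected its lone pair and its bond. It expected no help from charge separation at the saddle point. The forecaster argued that the vinyl group and the nitrogen lone pair would ease the exchange only slightly. So the barrier should come out high, in the forecaster's view. The forecaster judged that the two sides should differ hardly at all in energy, since it thought the same kinds of carbon stand on both. From that it inferred that the transition state should be central. It expected C2-H4 to be stretched beyond its final length there. It expected N6-C2 to be lengthened a good deal toward cleavage.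

Now the calculation. I take geometry before anything else. The ring at the saddle point shows C2-H4 at 1.46 Å and N6-C4 at 1.54 Å and C4-H4 at 1.53 Å and N6-C2 at 1.56 Å at the transition state.

Next I ask how far each bond has changed. A word on the quantities: charges are IAO charges and bond orders are Wiberg bond orders in the IAO basis, at B3LYP-D3(BJ)/def2-SVP on the data set's geometries. For the two bonds that form, the bond order of C2-H4 at the transition state, 0.40, is smaller than that of N6-C4, 0.83. For the two that break, the bond order of C4-H4 at the transition state, 0.36, is smaller than that of N6-C2, 0.80. On the shares of change: C2-H4 stands at 43% of its change in bond order at the transition state, and N6-C2 stands at 31% of its change in bond order. On the other two: N6-C4 stands at 69% of its change in bond order, and C4-H4 stands at 62% of its change in bond order. Over the whole ring, on average the four forming and breaking bonds stand at 51% of their change in bond order. The calculation also gives a synchronicity of 0.82 at the transition state.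

I look at the charges in the ring. The calculation puts a charge of -0.02 e on H4 at the transition state and a charge of 0.19 e on C2.

Now the energies. A convention comes before them: what follows is electronic energy at B3LYP-D3/TZVP in the gas phase wherever nothing else is named, with each barrier counted from the separate reactants, each as the data set optimised it on its own. The RGD1 data set gives the energies, at B3LYP-D3/TZVP; ours, on the set's geometries, are the bond orders and charges, at B3LYP-D3(BJ)/def2-SVP; the set assigned the saddle point to this reaction with a trained classifier, and it reports no path followed from it at a DFT level. The calculation gives a barrier in electronic energy at B3LYP-D3/TZVP in the gas phase (above the separate reactants, each as the data set optimised it on its own) that comes to 65.9 kcal/mol. Between the two sides it gives a -3.9 kcal/mol reaction energy in electronic energy at B3LYP-D3/TZVP in the gas phase (between the molecules of the two sides, each as the data set optimised it on its own). At this level, and for the separate molecules, the calculation puts the two sides further apart in energy than was forecast. For the way back it gives a reverse barrier of 69.8 kcal/mol in electronic energy at B3LYP-D3/TZVP in the gas phase (above the separate products, each as the data set optimised it on its own).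

Now the verdicts, one item at a time. On the barrier: the blind forecast of 48.0 kcal/mol for the barrier in electronic energy at B3LYP-D3/TZVP in the gas phase (above the separate reactants, each as the data set optimised it on its own) lies 17.9 kcal/mol under the calculated value. On the look of the saddle point: the blind forecast that the transition state would be central holds: this is a central transition state. On the bond to hydrogen that forms: the blind forecast of 1.45 Å for C2-H4 at the transition state is 0.01 Å shorter than the calculated value and counts as a hit. On the bond to nitrogen that breaks: the forecast of 1.85 Å for N6-C2 is 0.29 Å longer than the calculated value.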